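From `CC(=O)OCc1cc[c:9]([N:7]=[N+:2]=[N-:4])[n:5]c1>>CC(=O)OCc1cc[c:9]2[n:7][n:2][n:4][n:5]2c1` the forecaster pictured a pericyclic closure of six electrons, with bonding changes spread over five atoms and a single new sigma bond. The step drawn here, read from left to right, is an azide-tetrazole ring closure. In the drawn reactant the six-membered ring holds the nitrogen N5, and its neighbour C9 carries the azide chain N7, N2, N4. The acetoxymethyl group stands on a ring carbon away from C9 and N5. N5-N4 closes as the new bond. The drawn product `CC(=O)OCc1ccc2nnnn2c1` carries a five-membered ring fused to the six-membered ring.

The forecaster assumed a reactant minimum in which the azide would lie roughly in the plane of the ring and turned toward N5. It reasoned that the bending of the azide away from linear would be the main cost of the climb. The forecaster argued that the electronic cost to the pyridine ring would be partly repaid by the new tetrazole ring. The forecaster judged that the remote acetoxymethyl group would weaken the donor power of N5 slightly and nudge the barrier up a little. The forecaster reasoned from two ends for the length of N5-N4 at the transition state: the separation in the reactive conformer and the length of the finished bond. It reasoned that closures of this kind would reach the transition state with the new bond midway in distance between those ends and the azide still fairly linear, but that last premise is mistaken, as the azide in such closures is already markedly bent by then. The forecaster concluded that the transition state would be central.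

With energies now in question, unless something else is named, an energy here is a free energy (low modes after Grimme, 1 atm) at ωB97M-V/def2-TZVP on geometries from B3LYP-D3(BJ)/def2-SVP in the gas phase, and a barrier is counted from the minimum at the reactant end of the path. The path runs in one stage, and the saddle point on it carries a single imaginary frequency of 269i cm-1. For the climb to that saddle point the calculation gives a 20.3 kcal/mol barrier in free energy (low modes after Grimme, 1 atm) above the minimum at the reactant end of the path at ωB97M-V/def2-TZVP//B3LYP-D3(BJ)/def2-SVP in the gas phase. The blind forecast of 22.0 kcal/mol for the barrier in free energy (low modes after Grimme, 1 atm) above the minimum at the reactant end of the path at ωB97M-V/def2-TZVP//B3LYP-D3(BJ)/def2-SVP in the gas phase lies 1.7 kcal/mol over the calculated value and counts as a hit. Across the whole step the computed profile has a reaction energy of -2.2 kcal/mol in free energy (low modes after Grimme, 1 atm) between the minima at the two ends of the path at ωB97M-V/def2-TZVP//B3LYP-D3(BJ)/def2-SVP in the gas phase.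

In the optimised structures the path closes with N5-N4 measuring 1.35 Å at the product end of the path, and the saddle point has N5-N4 measuring 1.98 Å at the transition state. The forecast of 2.00 Å for N5-N4 is 0.02 Å longer than the calculated value and counts as a hit.

Electronic structure comes next, and by bond order is meant the Wiberg bond order in the IAO basis, by charge the IAO charge, at B3LYP-D3(BJ)/def2-SVP. The open azide carries -0.31 e on N5 at the reactant end of the path and -0.13 e on N4. The saddle point carries -0.18 e on N5 at the transition state and -0.07 e on N4. The same structure has a bond order of 0.45 for N5-N4, a bond order of 1.19 for C9-N7 and a bond order of 2.09 for N2-N4. N5-N4 has made 37% of its change in bond order. As for the look of the transition state, the blind forecast that the transition state would be central does not hold: the transition state is early.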